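`CC(=O)[C:6]#[N+:4][O-:5].C[C:7]#[C:3]C(F)(F)F`

Take the groups on the reacting atoms before anything else, class. On one partner you have a chain of three atoms, C6, N4 and O5, with an acetyl group on C6, a formal plus charge on N4 and a formal minus charge on O5. On the other partner you have a triple bond, C7-C3, with a methyl group on C7 and a trifluoromethyl group on C3. Here is the reaction as drawn: `CC(=O)[C:6]#[N+:4][O-:5].C[C:7]#[C:3]C(F)(F)F>>CC(=O)[c:6]1[n:4][o:5][c:7](C)[c:3]1C(F)(F)F`. What do you see on the right-hand side? You see a five-membered ring. Go round it from C6 and you meet N4, O5, C7 and C3, and then you are back at C6. Which new bonds close that ring? Read the labels: C6-C3 forms, and O5-C7 forms. So the carbon with the acetyl group ends up bonded to the carbon with the trifluoromethyl group, and the oxygen ends up bonded to the carbon with the methyl group. In the product, the acetyl group and the trifluoromethyl group stand on neighbouring ring atoms, and N4 and O5 carry no group at all. What happens to the formal charges? They are gone: the product as drawn carries none. And the triple bonds? C6-N4 and C3-C7 are triple on the left, and on the right each is a bond of the ring. At the saddle point between these two sides, the reacting atoms form a ring of five atoms. How high is that saddle point?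

No structure was relaxed in a solvent: each number there rests on single points at the gas-phase geometries and is set against the gas phase; energies are electronic, at B3LYP-D3(BJ)/def2-SVP, the barrier counted from the complex of the two partners; 0.5 kcal/mol or less counts as about the same. For this pair of partners the calculation gives a barrier of 16.4 kcal/mol in the gas phase. Acetonitrile raises the barrier by 0.5 kcal/mol in the conductor-like model and raises it by 0.8 kcal/mol in SMD: the first counts as about the same as in the gas phase. Toluene raises the barrier by 0.3 kcal/mol in the conductor-like model and raises it by 0.8 kcal/mol in SMD: the first counts as about the same as in the gas phase. Between the two solvents in the conductor-like model the barrier differs by 0.2 kcal/mol, which counts as about the same. Charges are IAO charges. The labelled atoms are C6, N4 and O5 of the nitrile oxide and C7 and C3 of the alkyne; at them C6-C3 and O5-C7 form, and C6-N4, C3-C7 and N4-O5 are the existing bonds that change. Signs aside, the labelled atoms bear 0.12 e less charge at the transition state than at the reactant end of the path. Of every 100 steps computed alike whose labelled atoms bear over 0.10 e less charge, signs aside, at the transition state, acetonitrile in the conductor-like model lowers the barrier in 31, leaves it about the same in 38 and raises it in 31: this step is one of the 38 with about the same barrier; in SMD acetonitrile raises this step's barrier.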